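`CO[C@H]1[C@H](OCc2ccccc2)CCC[C:4]1=[O:5].[RuH2:3]<-1<-2(<-[P](C)(C)CC[NH:6]2CC[P]1(C)C)<-[C-]#[O+]`

Around Ru3 sit the groups of the drawing: `CO[C@H]1[C@H](OCc2ccccc2)CCC[C:4]1=[O:5].[RuH2:3]<-1<-2(<-[P](C)(C)CC[NH:6]2CC[P]1(C)C)<-[C-]#[O+]>>CO[C@H]1[C@H](OCc2ccccc2)CCC[C@@H:4]1[O-:5].[RuH+:3]<-1<-2(<-[P](C)(CC[NH:6]1CC[P]2(C)C)C)<-[C-]#[O+]`. At the start Ru3 carries carbon monoxide and an amine pincer with two dimethylphosphino arms. Two hydrides complete the surroundings of the metal, H3 among them, and H6 sits on N6 of the pincer. The partner is a ketone, with O5-C4 in a six-membered ring that also bears a methoxy group and a benzyloxy group. The step is the shift of a hydride from a pincer complex of ruthenium to a carbonyl group, as far as the ion pair. The two drawn molecules make up a single complex at the start. The source of the coordinates and energies is a neural network potential named OrbMol v2. In the drawing C4-H3 forms while Ru3-H3 breaks.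

The forecaster saw the structures, the type of step, the method and a remark on the start, but no number. The forecaster reasoned that H3 lay across the metal from the other hydride, and it judged that this strong donor, the electron-rich phosphine arms and the single acceptor carbonyl ligand left H3 loosely held and strongly hydridic. It regarded C4 as an ordinary cyclic ketone carbon, with the neighbouring methoxy group adding a mild inductive pull and some crowding, while the methyl groups on phosphorus left the approach open. It expected H6 on N6 to hydrogen-bond to O5 in the starting form, to tighten that contact as charge built on oxygen, and thereby to guide the transfer and lower the barrier. It reasoned that the proton stayed on nitrogen, which gave an ion pair of a cationic metal with an empty site and an alkoxide held by the hydrogen bond and by electrostatic attraction. It judged that separating charge in the gas phase cost energy but that the pair stayed tightly bound, and it expected a mildly uphill step. Since the motion looked mostly like a hydride slide with little reorganisation, the forecaster anticipated a modest barrier, and it placed the top of the barrier somewhat late, with H3 well on its way to C4 and Ru3-H3 stretched.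

The calculation now tests these reasons in turn. OrbMol v2 approximates ωB97M-V/def2-TZVPD, and a small network trained at that level on similar steps corrected its electronic energies. Electronic energies contain no zero-point energy, and a hydrogen moves in this step. The zero is the starting form, with gas-phase electronic energy. The path climbs to a saddle point 7.3 kcal/mol above the start. Only one starting arrangement and conformer of the partners was followed. The end lies 2.9 kcal/mol above the start, and that form faces a return barrier of 4.4 kcal/mol. On the barrier the forecaster gave 9.5 kcal/mol, which is 2.2 kcal/mol too high. On end minus start the forecaster offered 4.0 kcal/mol, which is 1.1 kcal/mol too high.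

The moving hydrogen comes first in the geometry. C4-H3 stands at 1.64 Å at the top of the barrier, and for C4-H3 in the transition structure the forecast came to 1.60 Å, 0.04 Å too short. Ru3-H3 reads 1.76 Å at the top of the barrier, and on Ru3-H3 at the saddle point the forecaster said 1.85 Å, which is 0.09 Å too long. The angle Ru3-H3-C4 is 139° at the top of the barrier. The contact from H6 to O5 comes next. O5···H6 comes to 1.92 Å at the top of the barrier, and N6-H6 is 1.03 Å at the top of the barrier. At the top of the barrier the angle N6-H6-O5 comes to 151°. O5-C4 reads 1.25 Å at the top of the barrier, and Ru3-N6 comes to 2.19 Å at the top of the barrier.

In the final form C4 carries the former H3 and O5 is an alkoxide oxygen, while the metal keeps the other hydride, the carbonyl ligand and the pincer. At the end H6 is still on N6 and holds O5, and the two ions lie together as a pair. At the end H3 still bridges to Ru3, although the drawing gives no bond. Bond lengths at the start and the end are left out, as too few were checked. The earlier and later steps of the cycle were not computed.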